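Which bonds have to be made and broken in this step, and how high is its barrier?

The bonds can be read straight from the drawn reaction, `NC(=O)[C:3](CCCC/[CH:6]=[CH:1]/[CH:7]=[CH2:2])=[CH2:8]>>NC(=O)[C@:3]12CCCC[C@H:6]1[CH:1]=[CH:7][CH2:2][CH2:8]2`. The step drawn here, read from left to right, is an intramolecular Diels-Alder reaction.

Two bonds have to be made, C2-C8 and C6-C3, and none has to be broken outright. The other changes are changes of order in bonds that stay in place: C1-C6 drops to a single bond, C2-C7 drops to a single bond, C8-C3 drops to a single bond, and C7-C1 rises to a double bond.

Now look at what each of these atoms carries. The reactant is one open chain with no ring in it. The diene is a row of four carbons: C2, C7, C1 and C6. C2 is a methylene end. C7 and C1 each bear one hydrogen, and the double bond C1-C6 is drawn trans. C6 bears one hydrogen and a tether of four methylene groups, and that tether runs to C3. C3 bears the tether and a primary amide group, attached through its carbonyl carbon, and it carries no hydrogen. C8, bonded doubly to C3, is a second methylene end.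

The product has two new rings of six atoms each, sharing the new bond C6-C3. One ring holds C3, C6, C1, C7, C2 and C8, and the other holds C3, C6 and the four methylene groups of the tether. C3 is now a quaternary carbon that still bears the amide group, and C3 and C6 are both stereocentres as drawn.

Both barriers are electronic energies in the gas phase, counted from the reactant at its lowest located minimum, on geometries from B3LYP-D3(BJ)/def2-SVP. This step's barrier reads 28.8 kcal/mol at M06-2X/def2-TZVP and 29.7 kcal/mol at ωB97M-V/def2-TZVP, a move by +0.9 kcal/mol. In its class, 329 steps computed alike, the same change comes to +0.2 kcal/mol in the median and to between -0.2 kcal/mol and +0.7 kcal/mol in eight of ten: this step lies over the upper end of that span. The class's median move, +0.2 kcal/mol, is small: what counts on a next step of this class computed alike is the allowance: the barrier at M06-2X/def2-TZVP with the median added came within 0.5 kcal/mol of the barrier at ωB97M-V/def2-TZVP in eight of ten or more of these steps. Tried on this step: 29.0 kcal/mol expected, 29.7 kcal/mol found at ωB97M-V/def2-TZVP: off by 0.7 kcal/mol, outside the allowance.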